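`C[C@H]1C[C@@H:9]2[CH:6]=[N:5][C@@:1]1(C)[N:7]=[N:8]2>>C[C@H]1C[CH:9]=[CH:6][N:5]=[C:1]1C.[N:8]#[N:7]`

`CNC(=O)[C@@H]1C[C@H:9]2[CH:6]=[N:5][C@:1]1(C)[N:7]=[N:8]2>>CNC(=O)[C@@H]1C[CH:9]=[CH:6][N:5]=[C:1]1C.[N:8]#[N:7]`

Taken from left to right as drawn, each of the two reactions is a retro-Diels-Alder loss of dinitrogen from the bridged adduct of an azine and an alkene or allene.

The methyl member and the methylcarbamoyl member share one bridged core on the left-hand side. C1 and C9 are its bridgeheads, linked by three bridges of two atoms each: N5 and C6, joined by a double bond; N7 and N8, joined by a double bond; and a methylene carbon bound to C9 with a methine carbon bound to C1. C1 also carries a methyl group in both members. The right-hand side of each reaction has two molecules: dinitrogen and a six-membered ring holding one nitrogen atom. C1-N7 and N8-C9 break, and these two bonds are gone on the right-hand side. C1-N5 rises to a double bond, C9-C6 rises to a double bond and N7-N8 rises to a triple bond, while C6-N5 drops to a single bond. The one group that is changed stands on the methine carbon: a methyl group in the methyl member, a methylcarbamoyl group, attached through its carbonyl carbon, in the methylcarbamoyl member. On both sides of each reaction, this group sits next to C1, an atom whose bonds change.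

Either member's reaction energy is a difference between the separate, relaxed molecules of the two sides: right-hand side less left-hand side; the level B3LYP-D3(BJ)/def2-SVP and electronic energy are common to the four reaction energies; which member has the lower, that is the more negative, reaction energy is said only for differences above 1.0 kcal/mol; structures are not part of the comparison: reactants and products are the gas-phase ones in both media.

The methyl member has a reaction energy of -31.6 kcal/mol in the gas phase, the methylcarbamoyl member one of -32.0 kcal/mol; with a difference of 0.4 kcal/mol no lower member is named.

In a conductor-like polarizable continuum model of acetonitrile the methyl member shows a reaction energy of -29.2 kcal/mol, the methylcarbamoyl member one of -30.4 kcal/mol; the difference comes to 1.2 kcal/mol, and the lower value belongs to the methylcarbamoyl member.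

The methylcarbamoyl member's reaction energy less the methyl member's equals the energy of an exchange on paper, in which the methylcarbamoyl member's reaction runs forwards and the methyl member's backwards.

Between the gas phase and the conductor-like model of acetonitrile the shifts in reaction energy are +2.4 kcal/mol for the methyl member, +1.6 kcal/mol for the methylcarbamoyl member; the difference reads -0.4 kcal/mol in the gas phase and -1.2 kcal/mol in the conductor-like model of acetonitrile and so changes by 0.8 kcal/mol.

For 416 counted pairs from 385 reactions of the class, the median sizes are 2.4 kcal/mol for the shift of a reaction energy and 0.3 kcal/mol for the change of a difference; in eight pairs out of ten the change stays at 0.7 kcal/mol or less; 191 pairs can be ranked in the gas phase, and in the conductor-like model of acetonitrile the ranking is unchanged in 157, reversed in none and lost, as too close, in 34; this pair was itself counted for the class.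

Given a further pair from this class, the difference in the gas phase serves as the estimate in the conductor-like model of acetonitrile, to within 0.7 kcal/mol eight times out of ten; in 157 of the 191 ranked pairs the lower member stays the same; for a single reaction energy the median shift is 2.4 kcal/mol: at least twice a difference's 0.3 kcal/mol; the counts compare one setting with the other and give no verdict on the continuum model.

In this pair the difference changes by 0.8 kcal/mol, outside the rule's 0.7 kcal/mol; in the gas phase no lower member can be named, while in the conductor-like model of acetonitrile the methylcarbamoyl member lies lower.

How often such an estimate holds was counted on some computed cases of the class; for further cases it may hold less often.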